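In `CC[S:3]([CH2:2][CH3:1])=[N:4]C(=O)c1cc(F)cc(F)c1>>[CH2:1]=[CH2:2].CC[S:3][NH:4]C(=O)c1cc(F)cc(F)c1` the bonds to account for are H1-N4, which forms, and H1-C1 and C2-S3, which break. The step drawn here, read from left to right, is a syn elimination of a sulfilimine over five centres, the nitrogen taking the beta hydrogen, giving an alkene and a sulfenamide.

Start at sulfur. S3 carries two ethyl groups and is drawn with a double bond to N4, with no formal charge written on either atom. Only one of those ethyl groups reacts: its methylene carbon C2 is bonded to S3, and its methyl carbon C1 carries H1 as one of three hydrogens. N4 has no hydrogen in the reactant; its other substituent is an acyl group, bonded through the carbonyl carbon, and the carbonyl carbon bears a benzene ring with a fluorine on each of the two meta positions. The sulfur-nitrogen bond is drawn double on the left and single on the right.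

One molecule gives two products. C1-C2 rises to a double bond, and this gives ethene, `[CH2:1]=[CH2:2]`, with two hydrogens on each carbon. The other product, `CC[S:3][NH:4]C(=O)c1cc(F)cc(F)c1`, has a new N-H bond: N4 now bears the former H1, the acyl group and S3, and S3 now bears the second ethyl group and N4.

Electronic energies in the gas phase, barriers from the reactant at its lowest located minimum; both levels on geometries from B3LYP-D3(BJ)/def2-SVP. Between M06-2X/def2-TZVP and ωB97M-V/def2-TZVP this step's barrier moves by +1.6 kcal/mol: from 35.8 kcal/mol to 37.4 kcal/mol. The moves of 95 steps computed alike in its class have the median +1.2 kcal/mol; between +0.8 kcal/mol and +1.6 kcal/mol fall eight of ten moves: this step lies at the upper edge of that span. For a next step computed alike, put the ωB97M-V/def2-TZVP barrier at the M06-2X/def2-TZVP barrier plus the class's median, allowance 0.4 kcal/mol: no fewer than eight of ten counted steps lay within the allowance. This step's own barriers, 35.8 kcal/mol at M06-2X/def2-TZVP and 37.4 kcal/mol at ωB97M-V/def2-TZVP, differ by 1.6 kcal/mol; adding the median gives 37.0 kcal/mol and leaves 0.4 kcal/mol: within the allowance. This step is one of the 95 steps counted.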